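Notes to self on what "the barrier" means for one cycloaddition. Start from the drawings. The diene `C/[CH:5]=[CH:8]/[CH:1]=[CH:3]/OC` carries a methoxy group on C3 and a methyl group on C5, the two ends of the chain C3, C1, C8, C5. The alkene `N#C/[CH:4]=[CH:7]/Cl` has a cyano group on C4 and a chlorine on C7. C5-C4 forms and C3-C7 forms, which closes the cyclohexene `CO[C@@H:3]1[CH:1]=[CH:8][C@H:5](C)[C@@H:4](C#N)[C@@H:7]1Cl`. C8-C1 rises to a double bond, while C5-C8, C1-C3 and C4-C7 each drop to a single bond. The reacting atoms form a ring of six at the transition state, and the path treated is the exo one.

What would one say without numbers? The forecaster reasoned that the methoxy group pushes electron density into the diene and that the cyano group pulls it out of the alkene. This pairing of partners should keep the barrier down, in the forecaster's view. For the reaction energy the forecaster argued that trading two pi bonds for two sigma bonds should release much energy. It expected this release to be trimmed by the lost conjugation between the methoxy group and the diene.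

Convention before any energy: what follows is electronic energy at ωB97M-V/def2-TZVP on geometries from B3LYP-D3(BJ)/def2-SVP in the gas phase wherever nothing else is named, with each barrier counted from the separated molecules. For the saddle point the calculation gives a barrier in electronic energy above the separated molecules at ωB97M-V/def2-TZVP//B3LYP-D3(BJ)/def2-SVP in the gas phase that comes to 19.4 kcal/mol. On that height, the blind forecast of 18.0 kcal/mol for the barrier in electronic energy above the separated molecules at ωB97M-V/def2-TZVP//B3LYP-D3(BJ)/def2-SVP in the gas phase was 1.4 kcal/mol too low, which counts as a hit. The product side comes out with a reaction energy in electronic energy between the separate, relaxed molecules of the two sides at ωB97M-V/def2-TZVP//B3LYP-D3(BJ)/def2-SVP in the gas phase that comes to -42.0 kcal/mol. The blind forecast of -32.0 kcal/mol for the reaction energy in electronic energy between the separate, relaxed molecules of the two sides at ωB97M-V/def2-TZVP//B3LYP-D3(BJ)/def2-SVP in the gas phase was 10.0 kcal/mol too high.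

Now the kinds of energy. With vibrations at their zero level, going from electronic energy to electronic energy with zero-point energy at B3LYP-D3(BJ)/def2-SVP in the gas phase raises the barrier, counted from the separated molecules, by 1.7 kcal/mol. Next, going from electronic energy to enthalpy at B3LYP-D3(BJ)/def2-SVP in the gas phase moves the barrier, counted from the separated molecules, by 0.9 kcal/mol, which counts as about the same. The step to free energy is another matter: going from electronic energy to free energy (harmonic, 1 atm) at B3LYP-D3(BJ)/def2-SVP in the gas phase raises the barrier, counted from the separated molecules, by 15.3 kcal/mol. The treatment of low modes after Grimme lets each vibration's entropy lie between that of a harmonic oscillator and that of a free rotor, closer to the rotor the softer the vibration, while zero-point energy and enthalpy stay harmonic. Handled this way, the same saddle point has a barrier in free energy (low modes after Grimme, 1 atm) above the separated molecules at ωB97M-V/def2-TZVP//B3LYP-D3(BJ)/def2-SVP in the gas phase that comes to 35.2 kcal/mol. Changing the standard state as well leaves a barrier in free energy (low modes after Grimme, 1 M) above the separated molecules at ωB97M-V/def2-TZVP//B3LYP-D3(BJ)/def2-SVP in the gas phase that comes to 33.3 kcal/mol.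

Last point, the zero of the count. The two partners can form a complex, and starting there the climb is a barrier in electronic energy above the complex of the two partners at ωB97M-V/def2-TZVP//B3LYP-D3(BJ)/def2-SVP in the gas phase that comes to 21.7 kcal/mol. At the geometry level, counted from the complex of the two partners the barrier in electronic energy at B3LYP-D3(BJ)/def2-SVP in the gas phase is 4.6 kcal/mol higher than counted from the separated molecules. One caution: in a basis of this size each partner borrows the other's basis functions once the two are close, which lowers the complex and the transition state by a few kcal/mol against the separated molecules (basis-set superposition).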